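Look at the groups around the labelled atoms in `C[CH:8]=[C:1]=O.FC(F)[CH:3]=[O:9]>>C[C@@H:8]1[C:1](=O)[O:9][C@H:3]1C(F)F`. The step drawn here, read from left to right, is a [2+2] cycloaddition of a ketene with a carbonyl compound to a beta-lactone. What are the two molecules? On the left stand methylketene and difluoroacetaldehyde. What sits on C8? One methyl group and one hydrogen, and a double bond joins C8 to C1. And on C1? This carbon carries no hydrogen and no carbon substituent: its two double bonds run to C8 and to an unlabelled oxygen. In the aldehyde, C3 bears one hydrogen and the difluoromethyl group, whose carbon holds two fluorines and a hydrogen, and a double bond joins C3 to O9. The four labelled atoms thus make two pairs: C8 and C1 in the ketene, C3 and O9 in the aldehyde.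

Which bonds change? Two bonds form, and both link the two molecules: C8-C3 forms between two carbons, and C1-O9 forms between carbon and oxygen. Inside the pairs, C8-C1 drops to a single bond, and C3-O9 drops to a single bond. Neither of these two breaks, so all four labelled atoms stay connected. Does anything happen at the unlabelled oxygen? As drawn, it stays doubly bonded to C1.

What is new in the product? A four-membered ring of C8, C1, O9 and C3. C1 now bears both its carbonyl oxygen and O9, which makes it the carbon of a cyclic ester. C8 and C3 each carry a defined configuration as drawn.

Geometries from B3LYP-D3(BJ)/def2-SVP; on them electronic energies in the gas phase, barriers from the separated molecules. +2.5 kcal/mol: by so much this step's barrier moves from B3LYP-D3(BJ)/def2-SVP, 17.6 kcal/mol, to B3LYP-D3(BJ)/def2-TZVP, 20.1 kcal/mol. The 357 steps of its class computed alike show +3.0 kcal/mol in the median for that change, eight of ten between +2.2 kcal/mol and +4.1 kcal/mol: this step lies inside that span. For a next step of this class computed alike: add the class's median to the barrier at B3LYP-D3(BJ)/def2-SVP and allow for 1.1 kcal/mol: so near the sum came to the barrier at B3LYP-D3(BJ)/def2-TZVP in eight of ten or more of these steps. Held against this step: the sum, 20.6 kcal/mol, lies 0.5 kcal/mol from the barrier at B3LYP-D3(BJ)/def2-TZVP, 20.1 kcal/mol: inside the allowance.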